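`CC[C@@:1]1(C2CC2)[CH2:4][C:2](=O)[O:8]1`

Which of the bonds C4-C1, O8-C2, C4-C2 and C1-O8 have to be made, and which broken, in `CC[C@@:1]1(C2CC2)[CH2:4][C:2](=O)[O:8]1>>CC[C:1](C1CC1)=[O:8].O=[C:2]=[CH2:4]`?

The step drawn here, read from left to right, is a [2+2] cycloreversion of a beta-lactone to a ketene and a carbonyl compound.

Two bonds break: C4-C1 and O8-C2. C4 and C2 are neighbours in the reactant. C1 and O8 are neighbours there too. C4-C2 rises to a double bond. C1-O8 rises to a double bond.

What is the ring that these four bonds make up? In `CC[C@@:1]1(C2CC2)[CH2:4][C:2](=O)[O:8]1` the atoms C1, C4, C2 and O8 form a four-membered ring, and each of the four bonds is one side of it. Going round the ring, the two bonds that break lie opposite each other, and the two that gain a double bond lie opposite each other as well.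

What stands on each ring atom beyond the ring bonds? C1 bears an ethyl group and a cyclopropyl group. With O8 and C4 that makes four different groups, and C1 is drawn as a stereocentre. C2 bears a carbonyl oxygen outside the ring, an atom without a label, and O8 is the ring oxygen of the lactone. C4 is a methylene group with two hydrogens. O8 bears nothing beyond its two ring bonds.

What is new on the right-hand side? One molecule has become two. In `CC[C:1](=[O:8])C1CC1`, C1 now bears a double bond to O8 beside its ethyl and cyclopropyl groups, and it is a stereocentre no longer. In `[CH2:4]=[C:2]=O`, C2 bears double bonds to both C4 and its carbonyl oxygen.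

The geometries come from B3LYP-D3(BJ)/def2-SVP; the barriers, electronic energies in the gas phase, count from the reactant at its lowest located minimum. The barrier of this step: 48.2 kcal/mol at B3LYP/def2-SVP; 48.2 kcal/mol at B3LYP-D3(BJ)/def2-SVP; the move, 0.0 kcal/mol. Of its class 164 steps are computed alike: for them that move has a median of -0.6 kcal/mol, and eight of ten lie between -1.1 kcal/mol and 0.0 kcal/mol: this step lies at the upper edge of that span. In eight of ten or more of these steps the class's median, added to the barrier at B3LYP/def2-SVP, gave the barrier at B3LYP-D3(BJ)/def2-SVP to within 0.6 kcal/mol: on a next step of the class computed alike allow for that much. For this step the sum is 47.6 kcal/mol and the barrier at B3LYP-D3(BJ)/def2-SVP 48.2 kcal/mol: 0.6 kcal/mol apart, within the allowance; with nothing added the two barriers lie 0.0 kcal/mol apart; this step is itself among the 164 steps counted.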